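The question is how high the barrier of this step is, and which number may carry that name.

The step is drawn as `C[C:9](=O)[O:6]/[CH:8]=[CH:4]\[CH:1]=[N:3]\c1cc(F)cc(F)c1>>C[C:9](=O)[N:3](c1cc(F)cc(F)c1)/[CH:1]=[CH:4]\[CH:8]=[O:6]`. On the left, O6 carries an acetyl group, whose carbonyl carbon is C9, and O6 is also bonded to C8. C8 is doubly bonded to C4, C4 is joined to C1, and C1 is doubly bonded to N3. N3 bears a phenyl ring with a fluorine atom at each meta position. On the right, the acetyl group stands on N3, beside that same ring, and O6 is the oxygen of an aldehyde group at C8. N3-C9 forms and O6-C9 breaks. C1-C4 rises to a double bond, and C8-O6 rises to a double bond. N3-C1 drops to a single bond, and C4-C8 drops to a single bond.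

As drawn, from left to right, this step is a 1,5-shift of an acyl group from oxygen to nitrogen.

How high is the saddle point between these two structures? What becomes of that number as the kind of energy changes, and from which minimum is it counted?

Unless something else is named, an energy here is an electronic energy at ωB97M-V/def2-TZVP on geometries from B3LYP-D3(BJ)/def2-SVP in the gas phase, and a barrier is counted from the reactant at its lowest located minimum. On that footing, this step faces a barrier in electronic energy above the reactant at its lowest located minimum at ωB97M-V/def2-TZVP//B3LYP-D3(BJ)/def2-SVP in the gas phase that comes to 16.7 kcal/mol.

With zero-point energy included, the saddle point stands at a barrier in electronic energy with zero-point energy above the reactant at its lowest located minimum at ωB97M-V/def2-TZVP//B3LYP-D3(BJ)/def2-SVP in the gas phase that comes to 16.4 kcal/mol. Going from electronic energy to electronic energy with zero-point energy at B3LYP-D3(BJ)/def2-SVP in the gas phase moves the barrier, counted from the reactant at its lowest located minimum, by 0.3 kcal/mol, which counts as about the same.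

Enthalpy is the next kind of energy, and here the step has a barrier in enthalpy above the reactant at its lowest located minimum at ωB97M-V/def2-TZVP//B3LYP-D3(BJ)/def2-SVP in the gas phase that comes to 15.7 kcal/mol. Going from electronic energy to enthalpy at B3LYP-D3(BJ)/def2-SVP in the gas phase moves the barrier, counted from the reactant at its lowest located minimum, by 1.0 kcal/mol, which counts as about the same.

Free energy brings a barrier in free energy (harmonic, 1 atm) above the reactant at its lowest located minimum at ωB97M-V/def2-TZVP//B3LYP-D3(BJ)/def2-SVP in the gas phase that comes to 18.8 kcal/mol. Going from electronic energy to free energy (harmonic, 1 atm) at B3LYP-D3(BJ)/def2-SVP in the gas phase raises the barrier, counted from the reactant at its lowest located minimum, by 2.1 kcal/mol.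

In the treatment of low modes after Grimme, the entropy of each vibration lies between that of a harmonic oscillator and that of a free rotor, the softer the vibration the closer to the rotor, while zero-point energy and enthalpy stay harmonic. With that treatment the step has a barrier in free energy (low modes after Grimme, 1 atm) above the reactant at its lowest located minimum at ωB97M-V/def2-TZVP//B3LYP-D3(BJ)/def2-SVP in the gas phase that comes to 17.9 kcal/mol. Going from electronic energy to free energy (low modes after Grimme, 1 atm) at B3LYP-D3(BJ)/def2-SVP in the gas phase raises the barrier, counted from the reactant at its lowest located minimum, by 1.2 kcal/mol.

The standard state remains. On the harmonic count the step has a barrier in free energy (harmonic, 1 M) above the reactant at its lowest located minimum at ωB97M-V/def2-TZVP//B3LYP-D3(BJ)/def2-SVP in the gas phase that comes to 18.8 kcal/mol. With the low modes after Grimme it has a barrier in free energy (low modes after Grimme, 1 M) above the reactant at its lowest located minimum at ωB97M-V/def2-TZVP//B3LYP-D3(BJ)/def2-SVP in the gas phase that comes to 17.9 kcal/mol.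

From where is the barrier counted? Each number so far starts from the reactant at its lowest located minimum. The minimum at the reactant end of the path is a starting point of its own. Taken as the zero, it gives the step a barrier in electronic energy above the minimum at the reactant end of the path at ωB97M-V/def2-TZVP//B3LYP-D3(BJ)/def2-SVP in the gas phase that comes to 12.2 kcal/mol.

Where does the step lead? The step has a reaction energy in electronic energy between the minima at the two ends of the path at ωB97M-V/def2-TZVP//B3LYP-D3(BJ)/def2-SVP in the gas phase that comes to -2.6 kcal/mol. The step also has a reaction energy in electronic energy between the minima at the two ends of the path at B3LYP-D3(BJ)/def2-SVP in the gas phase that comes to -3.9 kcal/mol.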